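`c1ccc([N+:6](=[CH2:5])[O-:1])cc1.N#CC[CH:9]=[CH2:4]`

A phenyl group sits on the nitrogen N6 of the nitrone `[CH2:5]=[N+:6]([O-:1])c1ccccc1`, and N6 also carries the oxygen O1 and a double bond to the methylene end C5. In the alkene `[CH2:4]=[CH:9]CC#N`, a cyanomethyl group sits on C9, and the other alkene carbon, C4, is a terminal methylene. The two molecules meet in `c1ccc([N+:6](=[CH2:5])[O-:1])cc1.N#CC[CH:9]=[CH2:4]>>N#CC[C@H:9]1[CH2:5][N:6](c2ccccc2)[O:1][CH2:4]1`.

The step drawn here, read from left to right, is a 1,3-dipolar cycloaddition of a nitrone to an alkene.

As drawn, N6 bears a formal positive charge and O1 a formal negative charge. C5 bears two hydrogens, C9 one hydrogen, and C4 two hydrogens. The cyano group stands one carbon away from C9. C5-C9 forms and joins the nitrone carbon to the substituted alkene carbon. O1-C4 forms and joins the oxygen to the terminal alkene carbon. C5-N6 drops to a single bond, and C9-C4 drops to a single bond. The product `N#CC[C@@H:9]1[CH2:4][O:1][N:6](c2ccccc2)[CH2:5]1` is a neutral five-membered ring of O1, C4, C9, C5 and N6, with C9 as a stereocentre bearing the cyanomethyl group.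

The two barriers told here count from the separated molecules; in this class two molecules meet at the saddle point; all at B3LYP-D3(BJ)/def2-SVP in the gas phase, the geometries and harmonic frequencies too. The path computed for this step runs through the exo saddle point, though the endo one is lower in energy. A barrier with zero-point energy is the electronic barrier plus the change in the energy that vibrations retain at absolute zero. This step has an electronic barrier of 3.7 kcal/mol; with zero-point energy it stands at 5.3 kcal/mol: a correction of +1.6 kcal/mol. The class is counted over 319 steps: their median correction is +1.6 kcal/mol, and four in five of them fall between +1.2 kcal/mol and +1.9 kcal/mol; the step told here lies inside that range. For a further step of the class: its electronic barrier plus 1.6 kcal/mol, margin 0.4 kcal/mol: enough in at least four of five counted steps. 3.7 kcal/mol plus 1.6 kcal/mol makes 5.3 kcal/mol; computed: 5.3 kcal/mol; the gap, 0.0 kcal/mol, lies inside the margin.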